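`C[C-:9]=[N+:1]=[C:6](C)[CH:4](N)[CH2:2]C`

For C2-C9 to be made and C2-C4 to be broken in `C[C-:9]=[N+:1]=[C:6](C)[CH:4](N)[CH2:2]C>>C/[C:9](=[N:1]/[C:6](C)=[CH:4]/N)[CH2:2]C`, what has to change at the labelled atoms, and where does the barrier of this step stand among its like? A carbon-carbon bond forms, a carbon-carbon bond breaks, a carbon-carbon single bond becomes a double bond and a carbon-nitrogen double bond becomes a single bond: this pattern the step shares with the other members of its class, steps that start from one molecule, all from a public data set, all recomputed alike. Of a structure only the changing bonds, and which of them have an atom in common, decide on membership; 9 non-hydrogen atoms is the largest member's size.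

The reactant is one open chain, neutral overall, with no ring. C9 carries a formal negative charge and a methyl group, and a double bond joins it to N1, which carries a formal positive charge. A second double bond joins N1 to C6, so the nitrogen stands between two double bonds. C6 bears a methyl group and is singly bonded to C4. C4 is a saturated carbon with one hydrogen, an amino group and the methylene carbon C2. C2 bears a methyl group, and the two carbons form an ethyl group on C4. This ethyl group is the unit that changes its place: C2-C4 breaks, and C2-C9 forms at C9, three bonds along the chain from C4. C6-C4 rises to a double bond, and C6-N1 drops to a single bond. The product is an open chain free of formal charges, in which C9 now bears the ethyl group and its methyl group, and C4 bears its hydrogen and the amino group.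

On geometries from B3LYP-D3(BJ)/def2-SVP throughout: electronic energies in the gas phase, with barriers from the minimum at the reactant end of the path. At B3LYP-D3(BJ)/def2-SVP this step's barrier is 49.1 kcal/mol, at ωB97M-V/def2-TZVP 51.8 kcal/mol: a move by +2.7 kcal/mol. Over 38 steps of the class, computed alike, that change has a median of +0.7 kcal/mol; its middle eight tenths run from -3.6 kcal/mol to +3.0 kcal/mol: this step lies inside that span. A median move of +0.7 kcal/mol against an allowance of 4.3 kcal/mol: on a next step of this class computed alike the median settles little; the barrier at B3LYP-D3(BJ)/def2-SVP with the median added came within that allowance of the barrier at ωB97M-V/def2-TZVP in eight of ten or more of these steps. Taken as it is, this step's barrier at B3LYP-D3(BJ)/def2-SVP misses the one at ωB97M-V/def2-TZVP by 2.7 kcal/mol; the sum with the median, 49.8 kcal/mol, is 2.0 kcal/mol off, within the allowance. The 38 steps counted include this step.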